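Start with what sits on the reacting atoms in `COC(=O)[c:4]1c(=O)o[cH:2][cH:3][cH:8]1.C/[CH:6]=[CH:1]/Cl>>COC(=O)[C@:4]12C(=O)O[C@H:2]([CH:3]=[CH:8]1)[C@@H:6](C)[C@@H:1]2Cl`. In the pyrone, C4 carries the ester group and is bonded to the ring carbonyl carbon, while C2 is bonded to the ring oxygen. The ring has six members. C2 and C4 face each other across it, with C3 and C8 between them on one side and the oxygen and the carbonyl carbon on the other. On the alkene, C1 carries the chlorine and C6 carries the methyl group. The step drawn here, read from left to right, is a Diels-Alder reaction of a 2-pyrone with an alkene.

Which bonds must change? Two bonds form, C4-C1 and C2-C6. In the drawing, C1-C6 drops to a single bond and C8-C3 rises to a double bond.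

What would you expect from these structures alone? The forecaster reasoned that the ring carbonyl and the ester group would draw electron density out of the pyrone. It thought that the alkene was only mildly polarised. It reasoned that this would keep the barrier from being very low. The forecaster mistook the ester-bearing C4 for the more electrophilic end of the pyrone, which is in fact the far end, C2. It reasoned that the chlorine would stabilise partial charge at C1 through its lone pairs. On the forecaster's view, one would then expect C4-C1 to change before C2-C6. The forecaster expected one continuous stage through a single transition state, and it expected that transition state to be central.

Now turn to the calculation. Energies are given in electronic energy at B3LYP-D3(BJ)/def2-SVP in the gas phase, unless something else is named, and a barrier is counted from the complex of the two partners. For the bonds, the charges are IAO charges and the bond orders are of Wiberg's kind, in the IAO basis.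

Where does the transition state lie? The transition state lies at 46% of the stretch of the path in which the bonds change. Fix your eye on C4-C1 and C2-C6 at that point: 46% into the stretch of the path in which the bonds change, the electronic energy at B3LYP-D3(BJ)/def2-SVP in the gas phase stands at 25.6 kcal/mol above the complex of the two partners; C4-C1 is 2.32 Å long (bond order 0.33), C2-C6 is 2.07 Å long (0.46).

How high is the climb? The calculation gives a barrier of 27.4 kcal/mol in electronic energy above the complex of the two partners at ωB97M-V/def2-TZVP//B3LYP-D3(BJ)/def2-SVP in the gas phase. Beside it stands a barrier of 25.6 kcal/mol in electronic energy above the complex of the two partners at B3LYP-D3(BJ)/def2-SVP in the gas phase. The blind forecast of 24.0 kcal/mol for the barrier in electronic energy above the complex of the two partners at B3LYP-D3(BJ)/def2-SVP in the gas phase came out 1.6 kcal/mol too low, which counts as a hit.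

Next, the position of the saddle point. The blind forecast that the transition state would be central holds: judged by how far the bond changes have come at the transition state, 41% on average (under 40% early, over 60% late), the transition state is central; the per cent of the stretch says where it lies on the way, which is another measure. As for the shape of the whole path, the blind forecast that the path would run in one stage holds: the path runs in one stage.

Where along the stretch does each new bond reach its midpoint? C4-C1 reaches half of its change at 58% of the stretch of the path in which the bonds change, and C2-C6 reaches half of its change at 48% of that stretch. The blind forecast that C4-C1 would change before C2-C6 along the path has the numbers leaning against it: they put C2-C6 ahead, though not by enough on every measure for a firm call.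

Now stay with C4-C1 and C2-C6 and move on toward the product side. 99% into the stretch of the path in which the bonds change, the electronic energy at B3LYP-D3(BJ)/def2-SVP in the gas phase stands at 6.8 kcal/mol below the complex of the two partners; C4-C1 is 1.74 Å long (bond order 0.86), C2-C6 is 1.57 Å long (0.95). At 99% of that stretch the path is not yet at its end: the energy there lies 9.4 kcal/mol above the minimum at the product end of the path. The calculation closes the step with a -16.2 kcal/mol reaction energy in electronic energy between the minima at the two ends of the path at B3LYP-D3(BJ)/def2-SVP in the gas phase. With the geometries unchanged, a better level, ωB97M-V/def2-TZVP, gives this step a reaction energy of -24.4 kcal/mol.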